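Same two starting molecules on both paths, `c1ccc([N-:5][N+:7]#[CH:3])cc1` and `CS[C:8]#[C:9]C`; what differs is which way round the second one meets the first. In the phenyl-bearing molecule, N5 carries the phenyl ring, N7 sits in the middle of the chain, and C3 is the end carbon with its hydrogen. In the other molecule, the triple bond joins C8, which carries the methylthio group, to C9, which carries the methyl group. Each end of the chain has to bond to one of those two carbons, and there are exactly two ways to pair them.

The methylthio-bearing carbon at nitrogen path is `c1ccc([N-:5][N+:7]#[CH:3])cc1.CS[C:8]#[C:9]C>>CS[c:8]1[n:5](-c2ccccc2)[n:7][cH:3][c:9]1C`. Here C3-C9 forms and N5-C8 forms, which puts the methylthio group on the ring carbon next to N5 and the methyl group on the ring carbon next to C3.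

The methylthio-bearing carbon at carbon path is `c1ccc([N-:5][N+:7]#[CH:3])cc1.CS[C:8]#[C:9]C>>CS[c:8]1[cH:3][n:7][n:5](-c2ccccc2)[c:9]1C`. Here C3-C8 forms and N5-C9 forms, and the two groups swap places: methyl next to N5, methylthio next to C3. The two products, `CSc1c(C)cnn1-c1ccccc1` and `CSc1cnn(-c2ccccc2)c1C`, are isomers, each with a five-membered ring built from the same five atoms. As drawn, two bonds form on each path and none breaks outright.

Questions for the fork: which pairing comes with the smaller barrier, and by how much? How far along is each transition state? How even is the making of the two new bonds? Do C8 and C9 carry different charges on the two paths? Do the products differ in energy?

Both paths go through a transition state in which the reacting atoms form a ring of five atoms. Note for later: the bond orders are of Wiberg's kind, in the IAO basis and the charges are IAO charges, at B3LYP-D3(BJ)/def2-SVP. In the optimised structures, the transition state is early in both paths. Setting the two saddle points side by side, the two paths are about the same in the mean share of their change in bond order that the two forming bonds have made, the charge on C3 and the charge on N5, all at the transition state.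

Now the energies. From here on, the setting, unless another is named: electronic energy, ωB97M-V/def2-TZVP//B3LYP-D3(BJ)/def2-SVP, the gas phase, with a barrier measured from the separated molecules. In the calculation, from the methylthio-bearing carbon at carbon path to the methylthio-bearing carbon at nitrogen path the barrier in electronic energy above the separated molecules at ωB97M-V/def2-TZVP//B3LYP-D3(BJ)/def2-SVP in the gas phase goes up by 1.5 kcal/mol, from 7.9 kcal/mol to 9.4 kcal/mol. Verdict on the fork: the methylthio-bearing carbon at carbon path is favoured over the methylthio-bearing carbon at nitrogen path, of the paths computed.

Next, what sets the two transition states apart. How even is the bond making on each path? The synchronicity at the transition state of the methylthio-bearing carbon at carbon path, 0.82, is larger than that at the transition state of the methylthio-bearing carbon at nitrogen path, 0.75.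

Then the charges on the two carbons of the old triple bond, keeping in mind that C8 is the methylthio carbon and C9 the methyl carbon on both paths. The methylthio-bearing carbon at nitrogen path has C9 with a charge of -0.08 e at the transition state of the methylthio-bearing carbon at nitrogen path and C8 with a charge of -0.23 e. The methylthio-bearing carbon at carbon path has C8 with a charge of -0.24 e at the transition state of the methylthio-bearing carbon at carbon path and C9 with a charge of -0.04 e.

What about the two isomeric products? The reaction energy in electronic energy between the separate, relaxed molecules of the two sides at ωB97M-V/def2-TZVP//B3LYP-D3(BJ)/def2-SVP in the gas phase on the methylthio-bearing carbon at nitrogen path, -106.9 kcal/mol, is higher than that on the methylthio-bearing carbon at carbon path, -108.3 kcal/mol.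

One thing to check when I come back to this: how do the two barriers stand with the method used for the geometries? The barrier in electronic energy above the separated molecules at B3LYP-D3(BJ)/def2-SVP in the gas phase on the methylthio-bearing carbon at carbon path, 4.5 kcal/mol, and that on the methylthio-bearing carbon at nitrogen path, 5.3 kcal/mol, are about the same.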